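`C[C:2]1=[CH:6]C[CH:5]=[CH:1]1.N#C/[CH:4]=[CH:9]/Cl`

Note to self: C6-C9 and C5-C4 are the two new bonds in `C[C:2]1=[CH:6]C[CH:5]=[CH:1]1.N#C/[CH:4]=[CH:9]/Cl>>C[C:2]1=[CH:1][C@H:5]2C[C@@H:6]1[C@H:9](Cl)[C@H:4]2C#N`. As drawn, from left to right, this step is a Diels-Alder reaction. No atom leaves either partner, and no bond breaks outright. The diene is a five-membered carbon ring, a cyclopentadiene with a methyl group on C2. Its double bonds are C6-C2 and C1-C5, joined through C2-C1. The reacting ends, C6 and C5, each carry one hydrogen, and both are bonded to the ring's methylene carbon. The other partner is an open-chain alkene with its double bond at C9-C4. C4 carries the cyano group and one hydrogen, C9 carries chlorine and one hydrogen, and the two groups are trans as drawn. On the product side, C6-C2 drops to a single bond, C1-C5 drops to a single bond, C9-C4 drops to a single bond, and C2-C1 rises to a double bond. The product is one bicyclic molecule with a norbornene skeleton. Its six-membered ring runs C6, C2, C1, C5, C4, C9, and the methylene carbon bridges C5 and C6. C5, C6, C9 and C4 are all drawn as stereocentres. By reaction energy is meant the difference between the separate, relaxed molecules of the two sides; one set of geometries, optimised at B3LYP-D3(BJ)/def2-SVP, serves both levels; electronic energies in the gas phase are used throughout. From M06-2X/def2-TZVP to ωB97M-V/def2-TZVP this step's reaction energy goes from -31.1 kcal/mol to -34.6 kcal/mol; the shift is -3.5 kcal/mol. For this class (4,069 counted steps), the shift has its median at -2.7 kcal/mol; -4.1 kcal/mol to -1.8 kcal/mol holds eight of ten; among those counted, this step lies inside that span. For a further step of this class, the estimate of the reaction energy at ωB97M-V/def2-TZVP is the value at M06-2X/def2-TZVP less 2.7 kcal/mol, with a margin of 1.4 kcal/mol, as far as that span reaches from the median; what the margin covers is the shift's spread among the counted steps, not the error of either level. On this step: -31.1 kcal/mol less 2.7 kcal/mol gives -33.8 kcal/mol; the calculation at ωB97M-V/def2-TZVP has -34.6 kcal/mol; the two values lie 0.8 kcal/mol apart, inside the margin.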